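Which groups sit on the reacting atoms? In `C[CH:5]=[N+:2]=[N-:1]`, C5 carries a methyl group and one hydrogen and is doubly bonded to N2, which bears a formal positive charge, while the terminal N1 bears a formal negative charge. In `C[C:4]([N+](=O)[O-])=[CH2:3]`, C4 carries a methyl group and a nitro group, and its double bond runs to C3, a methylene end.

What does the whole step look like as drawn? It is `C[CH:5]=[N+:2]=[N-:1].C[C:4]([N+](=O)[O-])=[CH2:3]>>C[C@@H:5]1[N:2]=[N:1][CH2:3][C@@:4]1(C)[N+](=O)[O-]`.

The step drawn here, read from left to right, is a 1,3-dipolar cycloaddition of a diazo compound to an alkene.

What is on the product side? There is one molecule, `C[C@@H:5]1[N:2]=[N:1][CH2:3][C@@:4]1(C)[N+](=O)[O-]`, with a five-membered ring that runs C5, N2, N1, C3, C4 and back to C5.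

Which bonds are new, and which are gone? Two bonds form, C5-C4 and N1-C3. No bond breaks as drawn. C5-N2 drops to a single bond, and C4-C3 drops to a single bond. The formal charges on N2 and N1 are gone.

What stands at the joined atoms in the product? C4 has four neighbours, none of them hydrogen: C5, C3, its methyl carbon and the nitro nitrogen. C5 and C4 are both stereocentres, each drawn with a defined configuration. C3 is now a ring methylene bonded to N1.

Each reaction energy is taken between the separate, relaxed molecules of the two sides; both levels are run on one set of geometries, from B3LYP-D3(BJ)/def2-SVP; the energies are electronic, in the gas phase.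

The reaction energy of this step is -36.6 kcal/mol at M06-2X/def2-TZVP, -40.4 kcal/mol at ωB97M-V/def2-TZVP, a shift of -3.8 kcal/mol.

Among the 719 steps counted for this class, shifts run from -4.9 kcal/mol to -3.6 kcal/mol in eight cases of ten, with a median of -4.3 kcal/mol; this step, one of those counted, lies inside that span.

On a further step of the class, the reaction energy at ωB97M-V/def2-TZVP is estimated as the one at M06-2X/def2-TZVP less 4.3 kcal/mol; the margin is 0.7 kcal/mol (how far the span above reaches from its median); the margin tells how well the one level can stand in for the other in this class, not how accurate either is.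

On this step: -36.6 kcal/mol less 4.3 kcal/mol gives -40.9 kcal/mol; the value computed at ωB97M-V/def2-TZVP is -40.4 kcal/mol, a gap of 0.5 kcal/mol, inside the margin.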